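`COC(=O)[C:9](C(=O)OC)=[S+:7][O-:8].CC(=O)[C:1]#[CH:2]`

We start with the ring in which the bonds change: C9, S7, O8, C2 and C1, five atoms in the product as drawn, `COC(=O)[C:9](C(=O)OC)=[S+:7][O-:8].CC(=O)[C:1]#[CH:2]>>COC(=O)[C:9]1(C(=O)OC)[S:7][O:8][CH:2]=[C:1]1C(C)=O`. As drawn, from left to right, this step is a 1,3-dipolar cycloaddition of a sulfine (a thiocarbonyl oxide) to an alkyne. Partner A is `COC(=O)[C:9](=[S+:7][O-:8])C(=O)OC`, which bears S7, O8 and C9, and partner B is `[CH:2]#[C:1]C(C)=O`, which bears C1 and C2.

Let us read the drawing slowly. C9 carries two methyl ester groups and is double-bonded to S7, which bears a formal plus charge; O8, on S7, bears a formal minus charge. In partner B, C1 carries an acetyl group, C2 carries a hydrogen, and C1-C2 is drawn as a triple bond. Two bonds form, C9-C1 and O8-C2, and the drawing shows no bond breaking outright. C9-S7 drops to a single bond, C1-C2 is drawn double in the ring, and the formal charges are gone.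

What do we ask of the saddle point? How long are the two new bonds there? How far has each one come? Which partner gives electrons to the other, and what does it cost to bend each one into shape?

The transition state has C9-C1 at 2.31 Å and O8-C2 at 2.04 Å at the transition state. For scale, we set beside these C9-C1 measuring 1.52 Å at the product end of the path and O8-C2 measuring 1.34 Å. To say how far each bond has come, we need a measure of bonding: by bond order is meant the Wiberg bond order in the IAO basis, by charge the IAO charge, at B3LYP-D3(BJ)/def2-SVP. The two new bonds carry a C9-C1 bond order of 0.27 at the transition state and an O8-C2 bond order of 0.35. C9-C1 has made 28% of its change in bond order, and O8-C2 has made 31% of its change in bond order. O8-C2 and C9-C1 are about equally far along at the transition state. Where does that put the saddle point between the two ends of the path? The transition state is early, and the path runs in one stage.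

We turn to the electrons. Two orbital pairings are open between the partners. The gap from the HOMO of partner A to the LUMO of partner B at B3LYP-D3(BJ)/def2-SVP, 5.7 eV, is larger than the gap from the HOMO of partner B to the LUMO of partner A at B3LYP-D3(BJ)/def2-SVP, 4.1 eV. Which way does charge actually go? Counting over each whole partner, partner B has given up 0.03 e of charge at the transition state, and partner A has taken up 0.03 e of charge at the transition state.

Now the energies. What follows is free energy (low modes after Grimme, 1 M) at ωB97X-D/def2-TZVP on geometries from B3LYP-D3(BJ)/def2-SVP in the gas phase, with each barrier counted from the separated molecules, wherever nothing else is named. How high is the saddle point? The calculation gives a barrier of 35.3 kcal/mol in free energy (low modes after Grimme, 1 M) above the separated molecules at ωB97X-D/def2-TZVP//B3LYP-D3(BJ)/def2-SVP in the gas phase. What does it cost, in electronic energy, to bend each partner into shape? The electronic distortion energy of partner A at B3LYP-D3(BJ)/def2-SVP in the gas phase, 14.8 kcal/mol, is larger than that of partner B, 8.8 kcal/mol. Once bent, the two partners meet with an electronic interaction energy of -18.2 kcal/mol between the two distorted partners at the transition state at B3LYP-D3(BJ)/def2-SVP in the gas phase. Where does the step end? In the calculation, the step closes with a -39.4 kcal/mol reaction energy in free energy (low modes after Grimme, 1 M) between the separate, relaxed molecules of the two sides at ωB97X-D/def2-TZVP//B3LYP-D3(BJ)/def2-SVP in the gas phase.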